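What has to happen between `[O:1]=[CH2:4]` and `O=[CH:9]/[CH:2]=N\O` to reach `O=[CH:9][O:1][CH2:4]/[CH:2]=N\O`? The drawn structures answer in terms of bonds. C4-C2 forms and C9-O1 forms, while C9-C2 breaks. C4-O1, drawn double in formaldehyde, drops to a single bond. In effect the formyl carbon C9 leaves C2 for O1, and the methylene carbon C4 takes its place on C2. The oxime end of the molecule is drawn the same on both sides of the arrow.

What shape does the saddle point take? The reacting atoms O1, C4, C2 and C9 form a ring of four atoms there. This structure, like the minima on both sides of it, was optimised at B3LYP-D3(BJ)/def2-SVP in the gas phase.

How high is the barrier for an exchange of this kind? Before any value can be read, its conventions have to be known: barriers are counted from the separated molecules; unless something else is named they are given in electronic energy, in the gas phase, at B3LYP-D3(BJ)/def2-SVP. For the level of the geometries themselves the calculation gives a barrier in electronic energy above the separated molecules at B3LYP-D3(BJ)/def2-SVP in the gas phase that comes to 44.5 kcal/mol.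

How firmly does that value stand once another level is applied to the same structures? A sceptic asks this of each level in turn, starting with the one whose name differs only by the missing dispersion term. A single point there yields a barrier in electronic energy above the separated molecules at B3LYP/def2-SVP//B3LYP-D3(BJ)/def2-SVP in the gas phase that comes to 48.0 kcal/mol. Against the starting value, going from B3LYP-D3(BJ)/def2-SVP to B3LYP/def2-SVP//B3LYP-D3(BJ)/def2-SVP, in electronic energy in the gas phase, raises the barrier, counted from the separated molecules, by 3.5 kcal/mol.

What does the remaining level say, the one whose name changes in both parts? The result is a barrier in electronic energy above the separated molecules at ωB97M-V/def2-TZVP//B3LYP-D3(BJ)/def2-SVP in the gas phase that comes to 48.9 kcal/mol. Set beside the level of the geometries, going from B3LYP-D3(BJ)/def2-SVP to ωB97M-V/def2-TZVP//B3LYP-D3(BJ)/def2-SVP, in electronic energy in the gas phase, raises the barrier, counted from the separated molecules, by 4.4 kcal/mol.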